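The drawing comes first: `[CH:3]([c:2]1cn(-c2c(OC)cccc2)[n:9][c:5]1-[c:7]1[c:6]2[o:8]c(cc(C)c2cc[c:4]1[OH:1])=O)=O`. I start at the methoxy group and walk around its benzene ring to the nitrogen it carries. That nitrogen sits in a ring with two adjacent nitrogens. I step past the ring carbon bearing hydrogen, reach C2 with its formyl group, and land on C5. From C5 a single bond runs to C7, in the benzene ring of a fused pair that holds a lactone and a methyl group. C5-C7 is the moving part. Around C5-C7, C4 bears a hydroxy group, C6 belongs to a fused ring, C2 bears an acyl carbon and N9 is bare. The step is a biaryl-type turn through the plane. I keep my eye on that bond. Both energies and geometries stem from the neural network potential OrbMol v2.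

The forecaster began from the flat form, where the hydroxyl on C4 stood beside N9 and H1 could donate a hydrogen bond to the nitrogen lone pair, closing a ring. It took that contact, together with conjugation between the two rings, as the pull towards planarity and as the mark of the starting minimum, ahead of a twisted form with the hydroxyl reaching the formyl oxygen. On the other side it kept the formyl hydrogen H3 pointing at O8 with the carbonyl oxygen turned away, judging oxygen against oxygen repulsive. Even then it found H3 too close to O8 and C6 in the flat form, with the outward splay of the ring of two nitrogens giving only partial relief. It settled on a moderate twist, which kept the hydrogen bond a little bent while easing the formyl contact. The flat form then had to cost only the leftover crowding around H3 and O8, partly repaid by a better hydrogen bond and better conjugation. It therefore called for a low barrier, with the formyl and hydroxyl groups adjusting a little along the way.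

Now I open the calculation. The potential approximates ωB97M-V in def2-TZVPD. I begin with the geometry. At the saddle point C2 faces C6 and N9 faces C4. The twist about C5-C7 goes from about 40° in the form it leaves to 3° at the saddle point and to about 40° in the form it reaches. At the saddle point the dihedral angle C2-C5-C7-C4 comes to 175°. On the twist at the start the forecaster offered 30°, which is about 10° too narrow. I look at each side in turn. Where C2 passes C6, H3···O8 closes to 2.15 Å at the saddle. Where N9 passes C4, the nearest approach is N9···H1 at 1.63 Å. In the form it leaves the angle C2-C5-C7 is 131°, at the saddle point 137°, in the form it reaches 131°. C5-C7 measures 1.49 Å at the saddle point, against 1.47 Å in the form it leaves and 1.47 Å in the form it reaches. Now for the energy. Barriers count from the starting form, as gas-phase electronic energy, if nothing else is said. I read off a climb of 3.9 kcal/mol in electronic energy to the saddle point. The barrier comes from one initial conformer. On the barrier in electronic energy the forecaster named 2.5 kcal/mol, which is 1.4 kcal/mol too low. The same passage carries a barrier of 4.6 kcal/mol in free energy at 298 K, Grimme's treatment of low modes. Last I compare the two ends. The end lies at 0.5 kcal/mol in electronic energy against the start, which counts as level. In free energy at 298 K the end lies at 0.4 kcal/mol against the start. Only this passage was computed, not the one that brings C2 past C4.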